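The reaction is `C[CH:2]1[C:9](=O)O[CH:3]=[C:8]1O>>C/[CH:2]=[C:8](\O)[CH:3]1O[C:9]1=O`. How high is the barrier, and how long are the forming bond C9-C3 and the breaking bond C2-C9 at the transition state? The answer is wanted in one convention: the level is B3LYP-D3/TZVP in the gas phase and the energies are given in electronic energy, unless something else is named; a barrier is counted from the reactant as the data set optimised it on its own. The energies are the RGD1 data set's own, at B3LYP-D3/TZVP; the set assigned the saddle point to this reaction with a trained classifier and reports no path followed from it at a DFT level; bond orders and charges are ours, at B3LYP-D3(BJ)/def2-SVP on the data set's geometries.

What does the reactant look like? It is a ring of five atoms: C2, the carbonyl carbon C9, the ring oxygen, C3 and C8. C2 carries a methyl group, C8 carries a hydroxyl group, and C3 and C8 share a double bond.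

What does the product look like? C9, the ring oxygen and C3 now make a ring of three atoms, with the carbonyl oxygen still on C9. C8 hangs on C3 as a side chain, and the double bond stands between C2 and C8.

Which bonds change, then? C9-C3 forms. C2-C9 breaks. C2-C8 rises to a double bond, and C8-C3 drops to a single bond. In the reactant the acyl carbon C9 is bonded to C2, and in the product it is bonded to C3. C8 sits between C2 and C3 in both pictures. The ring oxygen keeps both of its bonds.

What kind of transition state does that ask for? The reacting atoms C9, C2, C8 and C3 form a ring of four atoms. How close is C9 to each of its two partners there? The calculation gives 1.81 Å for C9-C3 and 2.18 Å for C2-C9 at the transition state.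

How much bonding does C9 hold to each of the two carbons? A word on the scheme is needed: charges are IAO charges and bond orders are Wiberg bond orders in the IAO basis, at B3LYP-D3(BJ)/def2-SVP on the data set's geometries. The calculation finds C9-C3 with a bond order of 0.45 at the transition state and C2-C9 with a bond order of 0.35.

What has become of the double bond in the three-carbon unit? The saddle point has C2-C8 with a bond order of 1.36 and C8-C3 with a bond order of 1.36.

How far have the forming and breaking bonds come overall? By the bond orders, the two forming and breaking bonds have made 57% of their change in bond order on average, and this is a central transition state.

How high is the climb? The calculation gives a barrier of 76.1 kcal/mol in electronic energy at B3LYP-D3/TZVP in the gas phase (above the reactant as the data set optimised it on its own).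

Where does the product stand in energy? The calculation gives a reaction energy of 26.3 kcal/mol in electronic energy at B3LYP-D3/TZVP in the gas phase (between the molecules of the two sides, each as the data set optimised it on its own).

What does the way back cost? For the back reaction the calculation gives a reverse barrier of 49.8 kcal/mol in electronic energy at B3LYP-D3/TZVP in the gas phase (above the product as the data set optimised it on its own).

In short: a barrier of 76.1 kcal/mol in electronic energy at B3LYP-D3/TZVP in the gas phase (above the reactant as the data set optimised it on its own); C9-C3 at 1.81 Å and C2-C9 at 2.18 Å at the transition state.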